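`COc1ccc([C:2](=[O:1])[N:4](C)[SiH3:9])cc1`

A: The benzene ring carries a methoxy group and, opposite it on the ring, the carbon C2. C2 is bonded to O1 by a double bond and to N4 by a single bond. N4 bears a methyl group and the silyl group with Si9, which has three hydrogens. The step as drawn: `COc1ccc([C:2](=[O:1])[N:4](C)[SiH3:9])cc1>>COc1ccc(/[C:2]([O:1][SiH3:9])=[N:4]\C)cc1`.

B: On the right of the arrow Si9 sits on O1, and N4 keeps its methyl group. C2 is still attached to the ring, and its double bond now goes to N4.

A: Si9-O1 forms and Si9-N4 breaks. N4-C2 gains double-bond character and C2-O1 drops to a single bond.

A: As drawn, from left to right, this step is a 1,3-shift of a silyl group from nitrogen to oxygen.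

B: The atoms in play are then Si9, N4, C2 and O1. The methyl group on N4 and the aryl group on C2 are attached in the same way on both sides of the arrow, and the three hydrogens stay on Si9. N4 and O1 are both bonded to C2, so Si9 travels between two neighbours of one carbon.

A: For what comes, energies are given in electronic energy at B3LYP-D3(BJ)/def2-SVP in the gas phase, unless something else is named, and a barrier is counted from the minimum at the reactant end of the path. Further, charges are IAO charges and bond orders are Wiberg bond orders in the IAO basis.

B: Si9 is the atom to follow. Where does it stand between O1 and N4 along the way?

A: Look at Si9 against O1 and N4: 25% into the stretch of the path in which the bonds change, the electronic energy at B3LYP-D3(BJ)/def2-SVP in the gas phase stands at 4.7 kcal/mol above the minimum at the reactant end of the path; Si9-O1 is 2.12 Å long (bond order 0.25), Si9-N4 is 1.86 Å long (0.70).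

B: Where does the transition state lie?

A: The transition state comes at 49% of the stretch of the path in which the bonds change. Judged by how far the bond changes have come at the transition state, 53% on average (under 40% early, over 60% late), the transition state is central; the per cent of the stretch says where it lies on the way, which is another measure. Along the path the bonds change in one stage.

B: How high is the barrier for this shift of Si9 from N4 to O1?

A: The calculation finds a barrier of 10.7 kcal/mol in electronic energy above the minimum at the reactant end of the path at B3LYP-D3(BJ)/def2-SVP in the gas phase. Beside it stands a barrier of 9.1 kcal/mol in electronic energy above the minimum at the reactant end of the path at ωB97M-V/def2-TZVP//B3LYP-D3(BJ)/def2-SVP in the gas phase.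

B: Si9 has O1 and N4 on either side. Where does it stand at the close of the stretch, and what energy separates the two minima?

A: Back at Si9, with O1 and N4 in view: 100% into the stretch of the path in which the bonds change, the electronic energy at B3LYP-D3(BJ)/def2-SVP in the gas phase stands at 5.6 kcal/mol above the minimum at the reactant end of the path; Si9-O1 is 1.73 Å long (bond order 0.70), Si9-N4 is 2.52 Å long (0.14). For the step as a whole, the calculation gives a reaction energy of 4.8 kcal/mol in electronic energy between the minima at the two ends of the path at B3LYP-D3(BJ)/def2-SVP in the gas phase.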